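Which groups sit on the reacting atoms, and which sit next to them? Read them off the drawing: `COC(=O)[CH:2]=[N+:7]=[N-:9].c1cc(C[C:8]#[CH:5])co1>>COC(=O)[C@@H:2]1[N:7]=[N:9][CH:5]=[C:8]1Cc1ccoc1`. The step drawn here, read from left to right, is a 1,3-dipolar cycloaddition of a diazo compound to an alkyne.

Take the left side, and begin with the diazo compound. Its carbon C2 carries one hydrogen and a methyl ester group, whose carbonyl carbon is bonded directly to C2. C2 is double-bonded to N7, N7 bears the formal positive charge, and the terminal N9 bears the formal negative charge.

What about its partner? The alkyne has a triple bond between C8 and C5. C5 is the terminal carbon and carries one hydrogen. C8 carries a methylene group, and that methylene group links it to a furan ring.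

Now the right side: what stands there? One molecule, built around a new ring of five atoms, which runs C2, N7, N9, C5, C8 and back to C2. Which bonds are new? C2-C8 forms and N9-C5 forms, and these two bonds close the ring. Which bonds are gone? The drawing shows no pair of atoms losing its bond outright. C2-N7 drops to a single bond, and C8-C5 drops to a double bond. N7 and N9 carry no formal charge on this side. C2 now has four different neighbours, namely its hydrogen, the ester carbon, N7 and C8, and the product is drawn with one defined configuration at that centre.

One set of geometries, optimised at B3LYP-D3(BJ)/def2-SVP, serves both levels; a reaction energy is the difference between the separate, relaxed molecules of the two sides; the energies are electronic, in the gas phase. The reaction energy of this step is -40.3 kcal/mol at B3LYP/def2-SVP, -48.1 kcal/mol at B3LYP-D3(BJ)/def2-SVP: a shift of -7.8 kcal/mol. For this class (479 counted steps), the median shift is -7.3 kcal/mol, with eight of ten between -9.5 kcal/mol and -5.5 kcal/mol; among those counted, this step lies inside that span. For a further step of this class, the estimate of the reaction energy at B3LYP-D3(BJ)/def2-SVP is the value at B3LYP/def2-SVP less 7.3 kcal/mol, give or take 2.2 kcal/mol, as far as that span reaches from the median; the margin tells how well the one level can stand in for the other in this class, not how accurate either is. Applied to this step, the rule turns -40.3 kcal/mol into -47.6 kcal/mol (less 7.3 kcal/mol), where B3LYP-D3(BJ)/def2-SVP gives -48.1 kcal/mol; the two values lie 0.5 kcal/mol apart, inside the margin.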